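`O[C:7](=[O:8])[CH:5]=[C:2](O)O`

At the saddle point of this step the reacting atoms C2, C5, C7 and O8 form a ring of four atoms, and the step as drawn is `O[C:7](=[O:8])[CH:5]=[C:2](O)O>>O[C:7]1=[CH:5][C:2](O)(O)[O:8]1`. The bonds that change in this step: a carbon-oxygen bond forms, a carbon-carbon single bond becomes a double bond, a carbon-carbon double bond becomes a single bond and a carbon-oxygen double bond becomes a single bond; the members of its class, steps that start from one molecule, drawn from a public data set and recomputed here, share this pattern. The sorting looks at the changing bonds and at which of them share an atom, at nothing beyond in the molecule; the members hold up to 8 non-hydrogen atoms.

What is the starting molecule? It is an open chain of three carbons. C7 is the carbon of a carboxylic acid group: it bears a hydroxyl group and the doubly bonded O8. C5 bears one hydrogen and stands between the other two carbons, joined to C7 by a single bond and to C2 by a double bond. C2 bears two hydroxyl groups.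

Which bonds change, and between which atoms? C2-O8 forms, joining the doubly bonded oxygen of the acid group to the carbon that carries the two hydroxyl groups. C2-C5 drops to a single bond. C7-C5 rises to a double bond. C7-O8 drops to a single bond.

What is new in the product? The new bond closes a ring in which O8 now bridges C2 and C7. C2 now bears three oxygen atoms, and the double bond of the ring runs from C7 to C5.

In this class one molecule passes through the saddle point; its barriers here are measured from the minimum at the reactant end of the path, at B3LYP-D3(BJ)/def2-SVP, gas phase, on that level's own geometries and harmonic frequencies. To the electronic barrier is added the change in zero-point energy, the energy that a molecule's vibrations keep even at absolute zero. This step's barrier is 66.8 kcal/mol in electronic energy and 64.9 kcal/mol with zero-point energy: a correction of -1.9 kcal/mol. Four in five of 108 counted steps of the class show a correction from -1.6 kcal/mol to -0.3 kcal/mol, median -0.9 kcal/mol; this step's correction lies under that range. To estimate a further step of this class, take 0.9 kcal/mol off its electronic barrier and expect to be within 0.7 kcal/mol, as for at least four in five counted steps. Here: 66.8 kcal/mol less 0.9 kcal/mol leaves 65.9 kcal/mol, against 64.9 kcal/mol computed: 1.0 kcal/mol apart, outside the margin.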